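`COC[C:1](COC)=[C:8]=O.C[C:3]#[CH:4]`

The bonds to be made are C1-C4 and C8-C3, in the reaction `COC[C:1](COC)=[C:8]=O.C[C:3]#[CH:4]>>COC[C:1]1(COC)[C:8](=O)[C:3](C)=[CH:4]1`. The left side holds two molecules. The ketene `COC[C:1](COC)=[C:8]=O` is a chain of C1, C8 and an oxygen, joined by two double bonds. Two methoxymethyl groups sit on C1, which bears no hydrogen, and C8 carries nothing besides C1 and the oxygen. The alkyne `C[C:3]#[CH:4]` is propyne: a methyl group sits on C3, and one hydrogen sits on C4.

The step drawn here, read from left to right, is a [2+2] cycloaddition of a ketene with an alkyne to a cyclobutenone.

Read from the labels, C1 of the ketene joins C4, the hydrogen-bearing end of the alkyne, and C8 joins C3, its methyl-bearing end. C1-C4 forms between the carbon with the two methoxymethyl groups and the carbon with the hydrogen. C8-C3 forms between the carbon that holds the oxygen and the carbon that holds the methyl group. No bond breaks in the structures as drawn. C1-C8 drops to a single bond. C3-C4 goes from a triple bond to a double bond, and it remains the one carbon-carbon double bond of the product. The carbon-oxygen bond at C8 stays double as drawn, and C8 becomes a ring ketone carbon.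

The product `COC[C:1]1(COC)[CH:4]=[C:3](C)[C:8]1=O` is a ring of four atoms, with C1, C8, C3 and C4 in that sequence around it. Two of its four ring bonds are new, and the other two are the old bonds of the ketene and the alkyne at their changed orders. C1 now has four carbon neighbours: C8, C4 and the methylene carbons of its two methoxymethyl groups. C8 stands between C1 and C3, so the methyl-bearing ring carbon lies next to the ketone carbon. C4 keeps its hydrogen and lies next to C1. The ether oxygens stand one carbon away from C1, and none of their bonds is among those that change. The drawn structures give the two ends of the step, and the question that remains is how far the two new bonds have come at the saddle point of the path between those ends.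

Energies are electronic, at B3LYP-D3(BJ)/def2-SVP in the gas phase, counted from the complex of the two partners; how far a bond has come means the share made of its change in Wiberg bond order between the path's two ends. 30.5 kcal/mol up to the saddle point, -35.7 kcal/mol from end to end of the path. The saddle point in numbers: C1-C4 2.55 Å (bond order 0.27) and C8-C3 1.64 Å (bond order 0.67). On the mean the two forming bonds have come 47% of their way at the saddle point; the 39 steps of its class computed alike show a median of 42%, eight of ten between 29% and 46%: this step lies at the upper edge of that span, within a point of its end. Up to a reaction energy of -40.0 kcal/mol, their median, these steps make up the more downhill half, with saddle points at a median of 36%; the other half at 45%: in this class the bonds have come less far at the saddle points of the more downhill steps; this step is of the less downhill half. Three classes computed alike, in the order of their median reaction energies, each with that median and with the median of how far the bonds have come at its saddle points: this step's class, 39 steps: -40.0 kcal/mol, 42%; a [2+2] cycloaddition of a ketene with a carbonyl compound to a beta-lactone, 376 steps: -30.4 kcal/mol, 34%; a [3,3]-sigmatropic shift of an allylic azide (Winstein rearrangement), 47 steps: +3.7 kcal/mol, 53%. Of every 100 steps of this step's class 0 have the bond in C1-C4's place further along at the saddle point, 97 the one in C8-C3's place, and in 3 the two are level or no call can be made; in this step C8-C3 is the further along. Within 13 points of the median of this step's class: there lie eight of ten or more of its steps, and so much a next step of the class has to allow for; less far the more downhill that next step is.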